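`[CH2:2]=[N+:4]=[N-:6].COC[C:8]#[N:1]`

What does exchanging the group on C8 do to the barrier and to the transition state of this ring closure?

Both reactions share the partner `C=[N+]=[N-]`, the same two new bonds and the same kind of ring. For the methoxymethyl member the reaction as drawn is `[CH2:2]=[N+:4]=[N-:6].COC[C:8]#[N:1]>>COC[C:8]1=[N:1][N:6]=[N:4][CH2:2]1`, and the trifluoromethyl member ends at `FC(F)(F)[C:8]1=[N:1][N:6]=[N:4][CH2:2]1`. In both, the methylene end C2 bonds to C8 and the terminal nitrogen N6 bonds to N1. C2-C8 and N6-N1 form, and a ring of five atoms closes. C2-N4 drops to a single bond, and C8-N1 drops from a triple to a double bond.

Only the group on C8 differs: methoxymethyl in `COC[C:8]#[N:1]`, trifluoromethyl in `[N:1]#[C:8]C(F)(F)F`. C8 takes on a new bond, and the change therefore sits directly on a reacting atom. N1 is the neighbour of C8, at the other end of the triple bond, and carries no group.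

Three questions arise. How high is the barrier in each member? What does the new bond at C8 look like in each transition state? And what of the new bond at N1?

Unless the sentence names something else, read every energy as electronic energy at ωB97M-V/def2-TZVP on geometries from B3LYP-D3(BJ)/def2-SVP in the gas phase and every barrier as measured from the separated molecules. For the barrier, going from the trifluoromethyl member to the methoxymethyl member raises the barrier in electronic energy above the separated molecules at ωB97M-V/def2-TZVP//B3LYP-D3(BJ)/def2-SVP in the gas phase by 7.6 kcal/mol, from 10.4 kcal/mol to 18.0 kcal/mol. For comparison, the barrier in electronic energy above the separated molecules at B3LYP-D3(BJ)/def2-SVP in the gas phase for the methoxymethyl member, 14.1 kcal/mol, is higher than that for the trifluoromethyl member, 7.3 kcal/mol.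

Now the transition states, where the reacting atoms form a ring of five atoms in each member. The bond orders are of Wiberg's kind, in the IAO basis, at B3LYP-D3(BJ)/def2-SVP. On the position along the path, the transition state is early in both members.

Start from C2-C8, the new bond at the carbon that carries the group. The optimised structure of one member has C2-C8 at 1.99 Å and N6-N1 at 2.45 Å at the transition state of the trifluoromethyl member. Setting the two members side by side, the two members are about the same in the C2-C8 distance, the mean share of their change in bond order that the two forming bonds have made and the synchronicity, all at the transition state.

The other new bond is N6-N1, at the end of the triple bond that carries no group. In the optimised structures, N6-N1 at the transition state of the methoxymethyl member, 2.39 Å, is shorter than that bond at the transition state of the trifluoromethyl member, 2.45 Å.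

Where the step ends comes next. The reaction energy in electronic energy between the separate, relaxed molecules of the two sides at ωB97M-V/def2-TZVP//B3LYP-D3(BJ)/def2-SVP in the gas phase for the trifluoromethyl member, -22.9 kcal/mol, is lower than that for the methoxymethyl member, -17.0 kcal/mol.

Which distance at the transition state goes along with the barrier in this pair?

In this pair the lower barrier in electronic energy above the separated molecules at ωB97M-V/def2-TZVP//B3LYP-D3(BJ)/def2-SVP in the gas phase goes with the longer N6-N1 distance at the transition state.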